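Notes to self on one rearrangement, forecast against calculation. The forecaster could see the two drawn structures, the list of bonds that change, and the level and medium that were asked for. It could not see any energy, any length or any bond order.

The reactant is `C=[C:8](C)[C:4](=O)C/[CH:6]=[CH:7]/N` and the product is `C=[C:8](C)[C@H:7](N)[C@H:6]1C[C:4]1=O`. Read off the drawing: C8 is the substituted carbon of the isopropenyl group and sits on the carbonyl carbon C4. C7 carries the amino group and is double-bonded to C6. In the product the isopropenyl group stands on C7, and C4, C6 and the methylene carbon between them make a three-membered ring that keeps the carbonyl oxygen on C4. In terms of bonds, C4-C6 forms, C8-C7 forms, and C4-C8 breaks. The reacting atoms C4, C6, C7 and C8 form a ring of four atoms at the saddle point.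

The forecaster reasoned that the amino group would make C6 nucleophilic toward C4, and that C8 would then deliver its electrons to a C7 with growing positive character. Even with that help it expected a costly climb. The forecaster argued that the small-ring ketone product should be much less stable than the reactant, and that the conjugation between the isopropenyl group and the carbonyl group would be lost. The forecaster concluded that the transition state should look like the product. It therefore expected C4-C8 to be considerably stretched there and C8-C7 to be somewhat advanced.

Now the geometry of the optimised saddle point, bond by bond. The migrating carbon's old bond shows a C4-C8 distance of 1.92 Å at the transition state, against a C4-C8 distance of 1.50 Å at the reactant end of the path. On this length, the blind forecast of 2.20 Å for C4-C8 at the transition state was 0.28 Å too long. The new bond to the amino-bearing carbon has a C8-C7 distance of 2.06 Å. The forecast of 2.10 Å for C8-C7 was 0.04 Å too long, which counts as a hit. The ring-closing bond comes with a C4-C6 distance of 1.57 Å, and the same bond ends at a C4-C6 distance of 1.47 Å at the product end of the path.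

How far has each bond come? For the bookkeeping, the bond orders are of Wiberg's kind, in the IAO basis and the charges are IAO charges, at B3LYP-D3(BJ)/def2-SVP. Taking the bonds in turn, C4-C6 has made 79% of its change in bond order at the transition state, C8-C7 has made 43% of its change in bond order and C4-C8 has made 54% of its change in bond order. The calculation also says that on average the three forming and breaking bonds stand at 59% of their change in bond order. As to where the saddle point lies, the blind forecast that the transition state would be late does not hold: this is a central transition state.

The vibration at the saddle point has a single imaginary frequency of 729i cm-1, and of the stretching of the three forming and breaking bonds in the imaginary mode, C4-C8 makes up 50%.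

Energies are the remaining item. Convention: the level is ωB97M-V/def2-TZVP//B3LYP-D3(BJ)/def2-SVP in the gas phase and the energies are given in electronic energy, unless something else is named; a barrier is counted from the minimum at the reactant end of the path. From end to end the step has a 26.6 kcal/mol reaction energy in electronic energy between the minima at the two ends of the path at ωB97M-V/def2-TZVP//B3LYP-D3(BJ)/def2-SVP in the gas phase. Across the three functionals, the barrier in electronic energy above the minimum at the reactant end of the path in the gas phase, always with the saddle point and the minima on both sides as optimised at B3LYP-D3(BJ)/def2-SVP, comes to 81.9 kcal/mol at B3LYP-D3(BJ)/def2-SVP, 83.9 kcal/mol at M06-2X/def2-TZVP and 85.2 kcal/mol at ωB97M-V/def2-TZVP. For the height of the climb, the blind forecast of 44.0 kcal/mol for the barrier in electronic energy above the minimum at the reactant end of the path at ωB97M-V/def2-TZVP//B3LYP-D3(BJ)/def2-SVP in the gas phase was 41.2 kcal/mol too low.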